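The groups on the reacting atoms can be read straight off `Cl[C:8]#[N+:5][N-:9]c1ccccc1.c1cc(C[C:1]#[CH:4])co1>>Cl[c:8]1[n:5][n:9](-c2ccccc2)[cH:4][c:1]1Cc1ccoc1`: chlorine sits on C8, a phenyl ring sits on N9, and N5 stands between them. On the alkyne, C1 carries the methylene that links to the furan ring, and C4 carries a hydrogen. The step drawn here, read from left to right, is a 1,3-dipolar cycloaddition of a nitrile imine to an alkyne. Two bonds form, C8-C1 and N9-C4, and they close a five-membered ring made of C8, N5, N9, C4 and C1.

From the structures, the forecaster reasoned that C8 carried most of the frontier orbital density. It reasoned that the alkyne had its largest terminal coefficient on C4. The forecaster reasoned that joining C8 to C1 was the mismatched combination, so this barrier should lie above that of the matched regiochemistry. It judged nitrile imines to be reactive dipoles with a small frontier gap toward an unactivated alkyne. The chlorine was thought to stabilize the dipole only mildly. On the energy of the whole step, the forecaster expected a negative value. It reasoned that two pi bonds would be traded for two new single bonds. It judged the nitrile imine to be a high-energy species. It pictured conjugation of the new ring with the phenyl on N9 as a further gain.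

From here on, the level is ωB97M-V/def2-TZVP//B3LYP-D3(BJ)/def2-SVP in the gas phase and the energies are given in electronic energy, unless something else is named; a barrier is counted from the separated molecules. The saddle point stands at a barrier of 4.9 kcal/mol in electronic energy above the separated molecules at ωB97M-V/def2-TZVP//B3LYP-D3(BJ)/def2-SVP in the gas phase. The blind forecast of 14.0 kcal/mol for the barrier in electronic energy above the separated molecules at ωB97M-V/def2-TZVP//B3LYP-D3(BJ)/def2-SVP in the gas phase lies 9.1 kcal/mol over the calculated value.

Now the ladder of energy kinds, starting from that bare value. The next rung is a barrier of 5.4 kcal/mol in electronic energy with zero-point energy above the separated molecules at ωB97M-V/def2-TZVP//B3LYP-D3(BJ)/def2-SVP in the gas phase. Enthalpy brings a barrier of 5.3 kcal/mol in enthalpy above the separated molecules at ωB97M-V/def2-TZVP//B3LYP-D3(BJ)/def2-SVP in the gas phase.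

The free energy of activation is the free energy of the transition state minus that of the separated molecules, in a chosen standard state. Going from electronic energy to free energy (harmonic, 1 atm) at B3LYP-D3(BJ)/def2-SVP in the gas phase raises the barrier, counted from the separated molecules, by 12.9 kcal/mol. The full figure on this rung is a barrier of 17.8 kcal/mol in free energy (harmonic, 1 atm) above the separated molecules at ωB97M-V/def2-TZVP//B3LYP-D3(BJ)/def2-SVP in the gas phase. Treating the low modes differently brings a barrier of 19.4 kcal/mol in free energy (low modes after Grimme, 1 atm) above the separated molecules at ωB97M-V/def2-TZVP//B3LYP-D3(BJ)/def2-SVP in the gas phase. The change of standard state leads to a barrier of 15.9 kcal/mol in free energy (harmonic, 1 M) above the separated molecules at ωB97M-V/def2-TZVP//B3LYP-D3(BJ)/def2-SVP in the gas phase and a barrier of 17.5 kcal/mol in free energy (low modes after Grimme, 1 M) above the separated molecules at ωB97M-V/def2-TZVP//B3LYP-D3(BJ)/def2-SVP in the gas phase.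

Last, where the step leads. The path closes with a -112.1 kcal/mol reaction energy in electronic energy between the minima at the two ends of the path at ωB97M-V/def2-TZVP//B3LYP-D3(BJ)/def2-SVP in the gas phase. The same two minima also carry a -107.4 kcal/mol reaction energy in electronic energy between the minima at the two ends of the path at B3LYP-D3(BJ)/def2-SVP in the gas phase. The separated molecules give a -116.6 kcal/mol reaction energy in electronic energy between the separate, relaxed molecules of the two sides at ωB97M-V/def2-TZVP//B3LYP-D3(BJ)/def2-SVP in the gas phase. The blind forecast of -78.0 kcal/mol for the reaction energy in electronic energy between the separate, relaxed molecules of the two sides at ωB97M-V/def2-TZVP//B3LYP-D3(BJ)/def2-SVP in the gas phase lies 38.6 kcal/mol over the calculated value.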